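`C=[C:3]([C:6](N)=O)/[CH:5]=[N:1]/C`

Take the four atoms C3, C5, N1 and C6: they make up the ring in which the bonds change in this reaction, `C=[C:3]([C:6](N)=O)/[CH:5]=[N:1]/C>>C=[C:3]=[CH:5][N:1](C)[C:6](N)=O`. Read the left side with me. C3 carries a methylene group through a double bond, and it also holds two further carbons, C5 and C6. You will recognise C6 as the carbon of the amide group: it bears the oxygen and the amino group, and these two stay on it from one side of the arrow to the other. C5 bears one hydrogen and is joined to N1 by a double bond, and N1 carries a methyl group. Now read the right side. C6 sits on N1, so N1 has three carbon neighbours: the methyl carbon, C5 and C6. C3 has two double bonds, one to the methylene carbon and one to C5. Compare the two sides and you can list the changes yourself. C6-N1 forms. C6-C3 breaks. C3-C5 rises to a double bond, and C5-N1 drops to a single bond. So C6 leaves C3 and lands on N1, with C5 between those two atoms. The methylene group and the methyl group stand outside the ring.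

You need two conventions for the walk along the path. The level is B3LYP-D3(BJ)/def2-SVP in the gas phase and the energies are given in electronic energy, unless something else is named; a barrier is counted from the minimum at the reactant end of the path. Also, by bond order is meant the Wiberg bond order in the IAO basis.

Keep your eye on C6, with N1 on one side of it and C3 on the other. In the calculation, 1% into the stretch of the path in which the bonds change, the electronic energy at B3LYP-D3(BJ)/def2-SVP in the gas phase stands at 33.4 kcal/mol above the minimum at the reactant end of the path; C6-N1 is 2.25 Å long (bond order 0.06), C6-C3 is 1.56 Å long (0.90).

Where does the transition state lie? The transition state lies at 42% of the stretch of the path in which the bonds change. What do the two bonds at C6 look like at that point? 42% into the stretch of the path in which the bonds change, the electronic energy at B3LYP-D3(BJ)/def2-SVP in the gas phase stands at 68.2 kcal/mol above the minimum at the reactant end of the path; C6-N1 is 1.59 Å long (bond order 0.71), C6-C3 is 2.07 Å long (0.43). How high is this saddle point? The calculation finds a barrier of 68.2 kcal/mol in electronic energy above the minimum at the reactant end of the path at B3LYP-D3(BJ)/def2-SVP in the gas phase. Beside it stands a barrier of 68.2 kcal/mol in electronic energy above the minimum at the reactant end of the path at ωB97M-V/def2-TZVP//B3LYP-D3(BJ)/def2-SVP in the gas phase. Is this transition state early or late? Judged by how far the bond changes have come, the transition state is late. Along the path the bonds change in one stage.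

Stay with C6, N1 and C3 for one more stop. 99% into the stretch of the path in which the bonds change, the electronic energy at B3LYP-D3(BJ)/def2-SVP in the gas phase stands at 26.8 kcal/mol above the minimum at the reactant end of the path; C6-N1 is 1.44 Å long (bond order 0.94), C6-C3 is 2.84 Å long (0.00). The point at 99% of that stretch is not the path's end: its energy stands 9.4 kcal/mol above the minimum at the product end of the path. Across the step, the calculation yields a reaction energy of 17.4 kcal/mol in electronic energy between the minima at the two ends of the path at B3LYP-D3(BJ)/def2-SVP in the gas phase.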